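`Cl/[CH:9]=[CH:4]\[CH:2]=[CH2:5].N#C[C:7]#[C:3]C#N>>N#C[C:7]1=[C:3](C#N)[C@@H:9](Cl)[CH:4]=[CH:2][CH2:5]1`

`CO/[CH:9]=[CH:4]\[CH:2]=[CH2:5].N#C[C:7]#[C:3]C#N>>CO[C@H:9]1[CH:4]=[CH:2][CH2:5][C:7](C#N)=[C:3]1C#N`

One class holds both reactions shown: taken from left to right as drawn, either one is a Diels-Alder reaction with an alkyne as the dienophile.

The one change between the two structures is the group on C9: a chlorine atom in the chloro member, a methoxy group in the methoxy member. The left-hand side of each reaction holds two molecules. One is the diene, a four-carbon chain running C5, C2, C4, C9, with double bonds C5-C2 and C4-C9. The other is the alkyne, with C7 and C3 joined by a triple bond and a cyano group on each of them. The right-hand side holds one molecule, a six-membered ring of C5, C2, C4, C9, C3 and C7. Two new single bonds close that ring: C5-C7 and C9-C3. C5-C2 drops to a single bond, and so does C4-C9. C2-C4 rises to a double bond. C7-C3 drops from a triple to a double bond. No bond breaks outright. The group sits on an atom whose bonds change, on both sides: at the end of the diene on the left, and on the right on the ring carbon bonded to C3 and C4.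

The level B3LYP-D3(BJ)/def2-SVP and the gas phase are common to the four reaction energies; the structures of reactants and products were optimised once, at B3LYP-D3(BJ)/def2-SVP, and their harmonic frequencies come from that level too; which member has the lower, that is the more negative, reaction energy is said only for differences above 1.0 kcal/mol; a reaction energy is, for both members, the difference between the separate, relaxed molecules of the two sides, left-hand side subtracted from right-hand side; each free energy is that of ideal gases at 1 atm and 298.15 K; a product that is one molecule has less free motion than the two reactants had, and only the free energy counts that loss of entropy.

The chloro member has a reaction energy of -64.1 kcal/mol in electronic energy, the methoxy member one of -60.8 kcal/mol; the difference comes to 3.3 kcal/mol, and the lower value belongs to the chloro member.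

In free energy the reaction energy of the chloro member is -48.1 kcal/mol and that of the methoxy member -44.3 kcal/mol: a difference of 3.8 kcal/mol, and the chloro member lies lower.

On paper, the methoxy member's reaction forwards and the chloro member's backwards add up to an exchange, whose energy is the methoxy member's reaction energy less the chloro member's.

The chloro member's reaction energy shifts by +16.0 kcal/mol between electronic energy and free energy; the methoxy member's shifts by +16.5 kcal/mol; with its sign, the difference is +3.3 kcal/mol before and +3.8 kcal/mol after the change, 0.5 kcal/mol apart.

For this class the count runs over 112 pairs, which draw on 157 reactions: a pair's difference changes by a median of 0.4 kcal/mol, against 16.8 kcal/mol for a reaction energy alone, both as sizes; in eight pairs out of ten the change is 0.7 kcal/mol or less; 92 pairs can be ranked in electronic energy, and in free energy the ranking is unchanged in 90, reversed in none and lost, as too close, in 2; this pair was itself counted for the class.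

In the case of one more pair from this class, take the difference as it stands in electronic energy and use that value in free energy: eight pairs out of ten stay within 0.7 kcal/mol; of the 92 ranked pairs the ranking survives in 90; one reaction energy alone shifts by 16.8 kcal/mol in the median, at least double the 0.4 kcal/mol of a difference; whether the harmonic treatment is right in itself, these counts do not say.

Held against that rule, this pair's difference changes by 0.5 kcal/mol, within the rule's 0.7 kcal/mol; the ranking is the same both times: the chloro member lies lower in electronic energy and in free energy.

How often such an estimate holds was counted on some computed cases of the class; for further cases it may hold less often.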